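Which bonds change in `CC(C)/[CH:2]=[S+:4]/[O-:6].C[C:5](C1CC1)=[CH2:7]>>CC(C)[C@@H:2]1[S:4][O:6][C@:5](C)(C2CC2)[CH2:7]1`, and what happens to its barrier between two kinds of calculation?

Two bonds form, C2-C7 and O6-C5, while C2-S4 drops to a single bond and C7-C5 drops to a single bond. As drawn, from left to right, this step is a 1,3-dipolar cycloaddition of a sulfine (a thiocarbonyl oxide) to an alkene.

Take the two molecules in turn. One is the sulfine `CC(C)/[CH:2]=[S+:4]/[O-:6]`. Its carbon, C2, bears one hydrogen and an isopropyl group and is double-bonded to S4. S4 carries the formal positive charge and is singly bonded to O6, which carries the formal negative charge. The three atoms C2, S4 and O6 make up the dipole, with C2 and O6 as its two ends.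

The other molecule is the alkene `[CH2:7]=[C:5](C)C1CC1`. Its double bond joins C5 and C7. C5 bears a methyl group and a cyclopropyl group, and C7 is a methylene end with two hydrogens.

The new bonds pair the ends of the dipole with the ends of the alkene: C2 goes to the methylene end, C7, and O6 goes to the substituted end, C5. The link between S4 and O6 is drawn single on both sides of the arrow.

The product `CC(C)[C@H:2]1[CH2:7][C@@:5](C)(C2CC2)[O:6][S:4]1` is neutral and holds a new five-membered ring of C2, S4, O6, C5 and C7, with sulfur and oxygen as neighbours. In that ring C2 bears the isopropyl group and one hydrogen, C5 bears the methyl and cyclopropyl groups, and both carbons are stereocentres as drawn.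

Barriers from the separated molecules, in electronic energy, in the gas phase, on geometries optimised at B3LYP-D3(BJ)/def2-SVP. The barrier of this step: 15.9 kcal/mol at M06-2X/def2-TZVP; 16.3 kcal/mol at ωB97M-V/def2-TZVP; the move, +0.4 kcal/mol. The class's own record, 423 steps computed alike: a median move of +0.3 kcal/mol, eight of ten from -0.3 kcal/mol to +0.8 kcal/mol: this step lies inside that span. A small median move, +0.3 kcal/mol: on a next step of this class computed alike allow for 0.6 kcal/mol around the barrier at M06-2X/def2-TZVP with the median added: so near the sum came to the barrier at ωB97M-V/def2-TZVP in eight of ten or more of these steps. On this step itself 15.9 kcal/mol with the median added gives 16.2 kcal/mol, 0.1 kcal/mol from the 16.3 kcal/mol at ωB97M-V/def2-TZVP: within that allowance.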